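The bonds to make and break can be read from `CC[C:11](=[CH2:7])/[CH:4]=[CH:1]\[CH:8]=[CH:2]/[CH3:10]>>CC/[C:11]([CH3:7])=[CH:4]/[CH:1]=[CH:8]\[CH:2]=[CH2:10]`: H10-C7 forms and H10-C10 breaks. The step drawn here, read from left to right, is a [1,7]-sigmatropic hydrogen shift.

The reactant, `[CH2:7]=[C:11](/[CH:4]=[CH:1]\[CH:8]=[CH:2]/[CH3:10])CC`, is an open-chain conjugated triene with seven carbons in its backbone, which runs C7, C11, C4, C1, C8, C2, C10. Its double bonds are C11-C7, C1-C4 and C2-C8, and the two inner ones, C1-C4 and C2-C8, are both drawn cis. At one end of the chain, C10 is a methyl carbon that carries H10 and two further hydrogens and is joined to C2 by a single bond. At the other end, C7 is a terminal methylene with two hydrogens. Its neighbour C11 carries an ethyl group, and no bond of that group changes. C4, C1, C8 and C2 each carry one hydrogen.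

H10 leaves C10 and arrives at C7, the two ends of the backbone, and the double bonds shift along the chain. C11-C7 drops to a single bond, C1-C4 drops to a single bond, and C2-C8 drops to a single bond. C4-C11 rises to a double bond, C8-C1 rises to a double bond, and C10-C2 rises to a double bond. All seven backbone carbons stay in one open chain.

The product, `[CH2:10]=[CH:2]/[CH:8]=[CH:1]\[CH:4]=[C:11](/[CH3:7])CC`, is again a conjugated triene: C7 is a methyl carbon, C10 is a terminal methylene with two hydrogens, C11 bears the ethyl group and the new methyl on its double bond to C4, and C8-C1 is drawn cis.

On geometries from B3LYP-D3(BJ)/def2-SVP throughout: electronic energies in the gas phase, with barriers from the reactant at its lowest located minimum. This step's barrier is 19.7 kcal/mol at B3LYP-D3(BJ)/def2-SVP and 25.6 kcal/mol at ωB97M-V/def2-TZVP: it moves by +5.9 kcal/mol. The 151 steps of its class computed alike show +6.5 kcal/mol in the median for that change, eight of ten between +5.7 kcal/mol and +7.3 kcal/mol: this step lies inside that span. In eight of ten or more of these steps the class's median, added to the barrier at B3LYP-D3(BJ)/def2-SVP, gave the barrier at ωB97M-V/def2-TZVP to within 0.8 kcal/mol: on a next step of the class computed alike allow for that much. For this step too the sum came within the allowance: 26.2 kcal/mol, 0.6 kcal/mol from its barrier at ωB97M-V/def2-TZVP.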